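Reading this as someone who makes molecules, I start with what hangs on each carbon. In `C/C=[C:8](O)\[C:7](=[C:5](\C)N)[NH2:1]`, C8 carries a hydroxyl group and a double bond to a carbon that bears a methyl group. Its neighbour C7 carries the amino group N1 and a double bond to C5, and C5 carries a methyl group and a second amino group.

The reaction as drawn is `C/C=[C:8](O)\[C:7](=[C:5](\C)N)[NH2:1]>>C/C=[C:8](/O)[C:5](C)(N)[C-:7]=[NH2+:1]`. Comparing the two sides, C8 has left C7 and is now bonded to C5: C8-C5 forms and C8-C7 breaks. C5 keeps its methyl and amino groups. C7-C5 drops to a single bond and C7-N1 rises to a double bond, with a formal minus charge on C7 and a formal plus charge on N1. In plain words, one carbon unit shifts across to the neighbouring carbon.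

The saddle point of this shift and the minima on both sides were optimised at B3LYP-D3(BJ)/def2-SVP in gas phase. At the saddle point C5, C7 and C8 form a ring of three atoms, and C7-N1 lies outside it. The other levels here are single-point energies on those same geometries. The questions for anyone weighing up this step are plain. How high is the climb at the geometry's own level? What does each other level give on the same structures? And how far does each of those numbers stand from the geometry's own?

Unless something else is named, an energy here is an electronic energy at B3LYP-D3(BJ)/def2-SVP in the gas phase, and a barrier is counted from the minimum at the reactant end of the path. For this shift, the calculation arrives at a 59.5 kcal/mol barrier in electronic energy above the minimum at the reactant end of the path at B3LYP-D3(BJ)/def2-SVP in the gas phase. The next single point gives a 60.4 kcal/mol barrier in electronic energy above the minimum at the reactant end of the path at B3LYP/def2-SVP//B3LYP-D3(BJ)/def2-SVP in the gas phase. Another single point yields a 59.2 kcal/mol barrier in electronic energy above the minimum at the reactant end of the path at M06-2X/def2-TZVP//B3LYP-D3(BJ)/def2-SVP in the gas phase. The remaining one comes to a 58.9 kcal/mol barrier in electronic energy above the minimum at the reactant end of the path at ωB97M-V/def2-TZVP//B3LYP-D3(BJ)/def2-SVP in the gas phase.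

Now the reaction energies, for the two ends of the same path. The geometry's own level has a 38.4 kcal/mol reaction energy in electronic energy between the minima at the two ends of the path at B3LYP-D3(BJ)/def2-SVP in the gas phase. The first single point brings a 39.6 kcal/mol reaction energy in electronic energy between the minima at the two ends of the path at B3LYP/def2-SVP//B3LYP-D3(BJ)/def2-SVP in the gas phase. The second has a 38.6 kcal/mol reaction energy in electronic energy between the minima at the two ends of the path at M06-2X/def2-TZVP//B3LYP-D3(BJ)/def2-SVP in the gas phase. The third brings a 35.4 kcal/mol reaction energy in electronic energy between the minima at the two ends of the path at ωB97M-V/def2-TZVP//B3LYP-D3(BJ)/def2-SVP in the gas phase.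

That leaves the distance of each barrier from the one at the geometry's own level, taken in the same order. To begin, going from B3LYP-D3(BJ)/def2-SVP to B3LYP/def2-SVP//B3LYP-D3(BJ)/def2-SVP, in electronic energy in the gas phase, moves the barrier, counted from the minimum at the reactant end of the path, by 0.9 kcal/mol, which counts as about the same. Next, going from B3LYP-D3(BJ)/def2-SVP to M06-2X/def2-TZVP//B3LYP-D3(BJ)/def2-SVP, in electronic energy in the gas phase, moves the barrier, counted from the minimum at the reactant end of the path, by 0.3 kcal/mol, which counts as about the same. Finally, going from B3LYP-D3(BJ)/def2-SVP to ωB97M-V/def2-TZVP//B3LYP-D3(BJ)/def2-SVP, in electronic energy in the gas phase, moves the barrier, counted from the minimum at the reactant end of the path, by 0.6 kcal/mol, which counts as about the same.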